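Bonds to make in `C[N+:3](=[CH2:8])[CH2-:9].C[C:2]#[C:1]c1ccc(C#N)cc1>>C[N:3]1[CH2:8][C:2](C)=[C:1](c2ccc(C#N)cc2)[CH2:9]1`: C8-C2 and C9-C1. Nothing drawn breaks outright. C8-N3 drops to a single bond, and C2-C1, a triple bond on the left, is a double bond on the right.

As drawn, from left to right, this step is a 1,3-dipolar cycloaddition of an azomethine ylide to an alkyne.

Reading the partners: in the ylide `[CH2:8]=[N+:3]([CH2-:9])C`, N3 carries a methyl group and the positive charge, C8 is the methylene end drawn double to N3, and C9 is the methylene end with the negative charge. In the alkyne `C[C:2]#[C:1]c1ccc(C#N)cc1`, C2 holds a methyl group and C1 holds the benzene ring with the cyano group opposite. The product `C[C:2]1=[C:1](c2ccc(C#N)cc2)[CH2:9][N:3](C)[CH2:8]1` is a five-membered ring running N3, C8, C2, C1, C9, with the methyl group still on N3 and the cyano-bearing ring on C1.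

At the saddle point the reacting atoms form a ring of five atoms. That saddle point and the minima on both sides were optimised at B3LYP-D3(BJ)/def2-SVP; every other level here is a single point on those geometries. Open for these notes: how high is the barrier at that level? What does going to M06-2X/def2-TZVP do to it, and what does going to ωB97X-D/def2-TZVP do? And what becomes of the reaction energy at each?

Unless something else is named, an energy here is an electronic energy at B3LYP-D3(BJ)/def2-SVP in the gas phase and a barrier is counted from the complex of the two partners.

Shifts first, barriers afterwards. First shift: from B3LYP-D3(BJ)/def2-SVP to M06-2X/def2-TZVP//B3LYP-D3(BJ)/def2-SVP the barrier, counted from the complex of the two partners, rises by 2.2 kcal/mol; both barriers are in electronic energy in the gas phase. Second shift: from B3LYP-D3(BJ)/def2-SVP to ωB97X-D/def2-TZVP//B3LYP-D3(BJ)/def2-SVP the barrier, counted from the complex of the two partners, rises by 3.1 kcal/mol; both barriers are in electronic energy in the gas phase.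

With the shifts noted, now the barriers themselves, in the same order and with the geometry's own level in front. On the geometries optimised at B3LYP-D3(BJ)/def2-SVP, the saddle point's and those of the minima on both sides, the barrier in electronic energy above the complex of the two partners in the gas phase comes to 2.3 kcal/mol at B3LYP-D3(BJ)/def2-SVP, 4.5 kcal/mol at M06-2X/def2-TZVP and 5.4 kcal/mol at ωB97X-D/def2-TZVP.

Last, the two ends of the path. The calculation puts the step at a reaction energy of -76.3 kcal/mol between the minima at the two ends of the path, in electronic energy at B3LYP-D3(BJ)/def2-SVP in the gas phase. Next comes a reaction energy of -75.2 kcal/mol between the minima at the two ends of the path, in electronic energy at M06-2X/def2-TZVP//B3LYP-D3(BJ)/def2-SVP in the gas phase. The third entry for these notes is a reaction energy of -79.9 kcal/mol between the minima at the two ends of the path, in electronic energy at ωB97X-D/def2-TZVP//B3LYP-D3(BJ)/def2-SVP in the gas phase.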